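Looking at `[H]/[N:3]=[C:5](\N)[C:7](=[O:6])[C:2](=[CH2:1])C`, the forecaster thought at once of an internal conjugate addition. The imine nitrogen N3 sits at one end of the chain and the methylene carbon C1 at the other. Between them lie C5, C7 and C2, so joining the two ends makes a ring of five atoms. In the drawn product `C[C:2]1=[C:7]([O-:6])[C:5](N)=[NH+:3][CH2:1]1` the bond C1-N3 forms and nothing breaks. C2-C1 drops to a single bond, C7-C2 rises to a double bond and C7-O6 drops to a single bond. The oxygen O6 carries a formal negative charge and N3 a formal positive one.

The forecaster reasoned that a ring closure of this geometry would be awkward, and that the nitrogen could reach the end of the alkene only at a cost. It reasoned further that the product, with its two separated charges and nothing around it to steady them, should lie above the starting material in energy. The forecaster concluded that the barrier would be high. From the same argument it expected a late transition state, one that should look like the charged product, with the new bond already short and negative charge building on O6. The amino group on C5 and the carbonyl group were thought to spread the two charges somewhat, but the forecaster judged that this would not change the overall picture.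

Now to what the calculation gives, starting with geometry. The saddle point is a five-membered ring of the reacting atoms, and it has C1-N3 measuring 2.02 Å at the transition state. On this distance: the forecast of 1.90 Å for C1-N3 is 0.12 Å shorter than the calculated value and counts as a hit. For reference, the finished ring has C1-N3 measuring 1.47 Å at the product end of the path.

The next question is how far the electrons have moved at that point. A word on definitions is needed here: the bond orders are of Wiberg's kind, in the IAO basis and the charges are IAO charges, at B3LYP-D3(BJ)/def2-SVP. The calculation gives C1-N3 with a bond order of 0.44 at the transition state, and around the chain it gives C2-C1 with a bond order of 1.39, C7-C2 with a bond order of 1.24 and C7-O6 with a bond order of 1.61. The imine bond of the amidine takes part too, the calculation giving C5-N3 with a bond order of 1.59. As for the way these changes are spread over the path, along the path the bonds change in one stage. The charges on the two atoms that join can be followed as well. The calculation starts from N3 with a charge of -0.51 e at the reactant end of the path and C1 with a charge of -0.24 e. At the top of the path it gives N3 with a charge of -0.40 e at the transition state and C1 with a charge of -0.12 e. Counted as progress, C1-N3 has made 44% of its change in bond order. On where the saddle point lies along the path: the blind forecast that the transition state would be late does not hold: this is a central transition state.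

That leaves the energies, and the convention comes with them: the level is ωB97M-V/def2-TZVP//B3LYP-D3(BJ)/def2-SVP in the gas phase and the energies are given in electronic energy, unless something else is named; a barrier is counted from the minimum at the reactant end of the path. For the balance between open chain and ring, the calculation gives a reaction energy of -0.1 kcal/mol in electronic energy between the minima at the two ends of the path at ωB97M-V/def2-TZVP//B3LYP-D3(BJ)/def2-SVP in the gas phase. The height of the climb was evaluated with three functionals on one set of geometries. The calculation gives a 25.0 kcal/mol barrier in electronic energy above the minimum at the reactant end of the path at B3LYP-D3(BJ)/def2-SVP in the gas phase. It gives a 28.3 kcal/mol barrier in electronic energy above the minimum at the reactant end of the path at M06-2X/def2-TZVP//B3LYP-D3(BJ)/def2-SVP in the gas phase. Finally it gives a 27.8 kcal/mol barrier in electronic energy above the minimum at the reactant end of the path at ωB97M-V/def2-TZVP//B3LYP-D3(BJ)/def2-SVP in the gas phase. On the barrier: the blind forecast of 34.0 kcal/mol for the barrier in electronic energy above the minimum at the reactant end of the path at ωB97M-V/def2-TZVP//B3LYP-D3(BJ)/def2-SVP in the gas phase lies 6.2 kcal/mol over the calculated value.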